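`c1ccc([C:6](/[CH:9]=[CH:5]/COC[CH:4]=[CH2:7])=[CH2:1])nc1`

Which bonds have to be made and broken among C1, C4, C5, C6, C7 and C9 in `c1ccc([C:6](/[CH:9]=[CH:5]/COC[CH:4]=[CH2:7])=[CH2:1])nc1>>c1ccc([C:6]2=[CH:9][C@H:5]3COC[C@@H:4]3[CH2:7][CH2:1]2)nc1`?

As drawn, from left to right, this step is an intramolecular Diels-Alder reaction.

What changes between these atoms? C5-C4 forms and C1-C7 forms. No pair of bonded atoms parts as drawn. C5-C9 drops to a single bond, C6-C1 drops to a single bond, and C4-C7 drops to a single bond. C9-C6 rises to a double bond.

What is the starting molecule? The reactant `[CH2:7]=[CH:4]COC/[CH:5]=[CH:9]/[C:6](=[CH2:1])c1ccccn1` is one open chain with a pyridine ring on it. C1, C6, C9 and C5 make up the diene, its two double bonds joined through the single bond between C9 and C6. C4 and C7 make up the terminal alkene, the other reacting unit of the same molecule.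

What sits at each reacting atom? C1 and C7 are methylene ends, each with two hydrogens. C6 bears the pyridine ring, attached through the ring carbon next to the nitrogen, and has no hydrogen. C9 bears one hydrogen. C5 and C4 each bear one hydrogen and one end of a tether of three atoms: methylene, oxygen, methylene.

What is new in the product `[CH:9]1=[C:6](c2ccccn2)[CH2:1][CH2:7][C@H:4]2COC[C@H:5]12`? A six-membered carbon ring runs through C1, C7, C4, C5, C9 and C6, and its one double bond lies between C9 and C6, with the pyridine ring on C6. The tether and the new C5-C4 bond close a five-membered ring containing the oxygen, fused to the carbon ring at that bond. C5 and C4 are now stereocentres, each with one hydrogen.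

Both barriers are electronic energies in the gas phase, counted from the reactant at its lowest located minimum, on geometries from B3LYP-D3(BJ)/def2-SVP.

+5.1 kcal/mol: by so much this step's barrier moves from B3LYP-D3(BJ)/def2-SVP, 18.4 kcal/mol, to ωB97M-V/def2-TZVP, 23.5 kcal/mol.

Its class, 329 steps computed alike, has a median of +5.0 kcal/mol for that change, with eight of ten from +4.1 kcal/mol to +6.1 kcal/mol: this step lies inside that span.

What to allow for on a next step of this class computed alike: 1.1 kcal/mol around the barrier at B3LYP-D3(BJ)/def2-SVP with the class's median added, as in eight of ten or more of these steps.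

Tried on this step: 23.4 kcal/mol expected, 23.5 kcal/mol found at ωB97M-V/def2-TZVP: off by 0.1 kcal/mol, inside the allowance.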